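Bonds to break in `CS(=O)(=O)[N:4]=[N+:3]=[N-:7].Fc1ccc([C:8]#[CH:6])cc1>>CS(=O)(=O)[n:4]1[n:3][n:7][cH:6][c:8]1-c1ccc(F)cc1`: none as drawn; bonds to make: N4-C8 and N7-C6. As drawn, from left to right, this step is a 1,3-dipolar cycloaddition of an azide to an alkyne.

Left side, first molecule: methanesulfonyl azide. A methyl group and two oxygens sit on sulfur, and that sulfur is bonded to N4. The azide chain runs from N4 through N3 to N7, with a positive formal charge on N3 and a negative one on N7. N4 has the sulfonyl group as its other partner, and N7 is the open end of the chain, bonded to N3 alone.

Left side, second molecule: an arylacetylene, a benzene ring with fluorine para to the alkyne. C8 is the alkyne carbon bonded to that ring. C6 is the terminal alkyne carbon and carries a hydrogen. C8 and C6 share a triple bond.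

Right side: one neutral molecule, a triazole. Its five-membered ring has three nitrogens and two carbons, in the order N4, N3, N7, C6, C8, and N4-C8 closes it. The new N4-C8 bond joins the sulfonyl-bearing nitrogen to the aryl-bearing carbon, and the new N7-C6 bond joins the open end of the azide to the terminal alkyne carbon. Note for later: the sulfonyl group and the fluorophenyl ring end up on adjacent ring atoms, N4 and C8, and the ring hydrogen is on C6, next to N7.

Only the level of the energy changes: the geometries are those of B3LYP-D3(BJ)/def2-SVP; by reaction energy is meant the difference between the separate, relaxed molecules of the two sides; all energies are electronic energies in the gas phase. For this step the calculation gives a reaction energy of -59.8 kcal/mol at M06-2X/def2-TZVP and of -63.5 kcal/mol at ωB97M-V/def2-TZVP, a shift of -3.7 kcal/mol. Over 427 counted steps of this class, shifts run from -4.5 kcal/mol to -3.1 kcal/mol in eight cases of ten, with a median of -3.5 kcal/mol; this step, one of those counted, lies inside that span. Given a further step of the class, the estimate of the reaction energy at ωB97M-V/def2-TZVP is the value at M06-2X/def2-TZVP less 3.5 kcal/mol; the margin is 1.0 kcal/mol, that span's farthest reach from its median; what the margin covers is the shift's spread among the counted steps, not the error of either level. Worked on this step, -59.8 kcal/mol less 3.5 kcal/mol makes -63.3 kcal/mol, where ωB97M-V/def2-TZVP gives -63.5 kcal/mol, 0.2 kcal/mol away, inside the margin.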